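Start from the drawing: `C[C@@H:6](c1ccoc1)[OH:8].C1CC1[CH:5]=[O:4]>>C[C:6](c1ccoc1)=[O:8].C1CC1[CH2:5][OH:4]`. C6 carries a methyl group, a furan ring bonded through one of its ring carbons, the hydroxyl oxygen O8 and the hydrogen H6. C5 is the aldehyde carbon: O4 is its carbonyl oxygen, and it is bonded directly to a three-membered carbon ring. Two bonds have to break, H6-C6 and O8-H8, and two have to form, H6-C5 and H8-O4. So H6 passes from C6 to C5, and H8 passes from O8 to O4. C6-O8 rises to a double bond. C5-O4 drops to a single bond. The alcohol `C[C@H](O)c1ccoc1` ends as the ketone `CC(=O)c1ccoc1`, and the aldehyde `O=CC1CC1` ends as the alcohol `OCC1CC1`. The step drawn here, read from left to right, is an uncatalysed transfer of two hydrogens from an alcohol to a carbonyl group.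

The saddle point of this step and the minima on both sides were optimised at B3LYP-D3(BJ)/def2-SVP, and every other level in these notes is a single point on those geometries. Questions for later me: how high is the barrier at the geometry's own level, what does each other level give for this saddle point, and how far is each of those values from the first one? What is the reaction energy at each level?

One convention to fix here: the setting, unless another is named: electronic energy, B3LYP-D3(BJ)/def2-SVP, the gas phase, with a barrier measured from the separated molecules. For this step the calculation finds a barrier of 16.5 kcal/mol above the separated molecules, in electronic energy at B3LYP-D3(BJ)/def2-SVP in the gas phase.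

Now the single points, starting with the two levels that share their basis set with the geometry's own level. The first of them gives a barrier of 14.2 kcal/mol above the separated molecules, in electronic energy at PBE0-D3(BJ)/def2-SVP//B3LYP-D3(BJ)/def2-SVP in the gas phase. The second comes out with a barrier of 20.1 kcal/mol above the separated molecules, in electronic energy at ωB97X-D/def2-SVP//B3LYP-D3(BJ)/def2-SVP in the gas phase. The remaining level has its own basis set as well, and there the step has a barrier of 23.3 kcal/mol above the separated molecules, in electronic energy at M06-2X/6-31G(d)//B3LYP-D3(BJ)/def2-SVP in the gas phase.

Next, the other end of the path: the ketone and the product alcohol against the starting pair. The computed value for the optimisation level is a -4.0 kcal/mol reaction energy between the separate, relaxed molecules of the two sides, in electronic energy at B3LYP-D3(BJ)/def2-SVP in the gas phase. In the order used above, the first single point has a -4.1 kcal/mol reaction energy between the separate, relaxed molecules of the two sides, in electronic energy at PBE0-D3(BJ)/def2-SVP//B3LYP-D3(BJ)/def2-SVP in the gas phase. The second has a -3.9 kcal/mol reaction energy between the separate, relaxed molecules of the two sides, in electronic energy at ωB97X-D/def2-SVP//B3LYP-D3(BJ)/def2-SVP in the gas phase. The list closes with a -3.4 kcal/mol reaction energy between the separate, relaxed molecules of the two sides, in electronic energy at M06-2X/6-31G(d)//B3LYP-D3(BJ)/def2-SVP in the gas phase.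

Back to the saddle point, for the differences against the geometry's own level, taken in the same order. For the first pair of levels, going from B3LYP-D3(BJ)/def2-SVP to PBE0-D3(BJ)/def2-SVP//B3LYP-D3(BJ)/def2-SVP, in electronic energy in the gas phase, lowers the barrier, counted from the separated molecules, by 2.3 kcal/mol. For the second pair, going from B3LYP-D3(BJ)/def2-SVP to ωB97X-D/def2-SVP//B3LYP-D3(BJ)/def2-SVP, in electronic energy in the gas phase, raises the barrier, counted from the separated molecules, by 3.6 kcal/mol. And for the level with its own basis set, going from B3LYP-D3(BJ)/def2-SVP to M06-2X/6-31G(d)//B3LYP-D3(BJ)/def2-SVP, in electronic energy in the gas phase, raises the barrier, counted from the separated molecules, by 6.8 kcal/mol.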